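Take this coupling step, a neutral palladium complex with its boronate still attached: `[Pd+:6]([c:1]1nc2S[C@](C)(Cn2n1)COc1ccc(OC(F)(F)F)cc1)(<-[OH:2][B-:4](O)([c:5]1sccc1)O)<-[P:3](C(C)C)(C(C)C)C(C)C>>[Pd:6](<-[P:3](C(C)C)(C(C)C)C(C)C)([c:5]1cccs1)(<-[OH:2][B:4](O)O)[c:1]1nc2n(C[C@](COc3ccc(cc3)OC(F)(F)F)(S2)C)n1` Pd6-C5 forms and C5-B4 breaks. The step is the transmetalation of an aryl boronate to palladium. Start with the metal. Pd6 carries a formal positive charge and holds C1 of a triazole ring, the bridging hydroxyl oxygen O2, and P3. P3 belongs to triisopropylphosphine. The triazole is fused to a sulfur-bearing ring, whose quaternary carbon carries a methyl group and a methylene linked through oxygen to a benzene ring with a trifluoromethoxy group at the para position. Now the boron. B4 carries a formal negative charge, and around it sit O2, further hydroxyl groups and C5, the thiophene carbon next to sulfur. The neural network potential OrbMol v2 gave energies and coordinates. A forecaster, for its part, had the drawing alone to go on.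

The forecaster reasoned that the opposite formal charges on Pd6 and B4 made the start a zwitterion, held together by the hydroxyl bridge through O2. It saw C5 already leaning onto the vacant site on Pd6, opposite the phosphine, and judged that much of the organization needed for transfer was in place. B4 only had to let go of C5 as it flattened toward neutral boric acid, while the bridge stayed intact. It took the thienyl ring for a good migrating group, whose pi system supported the ipso carbon during transfer, and it settled on a small barrier, kept from vanishing by the strongly donating phosphine, which weakened the developing bond to C5. It called the step clearly downhill, as charge separation disappeared and a real sigma bond replaced a weak contact, at the cost of a poor oxygen donor and strongly donating carbon groups side by side on palladium. It placed the saddle point early to central, with the new bond only slightly longer than a finished one and the bond from C5 to B4 moderately stretched.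

First the geometry. C5 already touches Pd6 at the start, though the drawing shows no bond between the two. At the outset Pd6-C5 is 2.35 Å, at the top 2.15 Å, at the finish 2.04 Å. On the forming bond at the saddle point the forecaster said 2.24 Å, which is 0.09 Å too long. C5-B4 is 1.65 Å at the outset and 2.02 Å at the top. For the breaking bond at the transition state the forecast was 1.88 Å, 0.14 Å too short. The angle Pd6-C5-B4 is 86° at the outset and 78° at the top. B4-O2 comes to 1.47 Å at the top, against 1.54 Å at the outset and 1.41 Å at the finish. At the outset Pd6-P3 is 2.26 Å, at the top 2.30 Å, at the finish 2.36 Å. Around Pd6, C5 faces P3 and O2 faces C1 at the top. The angle P3-Pd6-C5 is 179° at the top and 174° at the finish. The potential imitates ωB97M-V/def2-TZVPD. Then the energies.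

Values are gas-phase electronic energy, counted from the starting form. The path crosses a barrier of 11.5 kcal/mol. The path began from one starting conformer. The forecast of 7.0 kcal/mol for the barrier was 4.5 kcal/mol too low. Counted from the start, the final form is 2.6 kcal/mol lower. The same top leaves a barrier of 14.1 kcal/mol for the way back. The forecast of -14.0 kcal/mol for the end minus the start came out 11.4 kcal/mol too low. This is one step of the cycle, from a complex treated as formed.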